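Note to self, start with the ring where the bonds change: at the saddle point of `Clc1cccc([C@@H:2]([CH:8]=[CH2:5])[O:9][C:4](C(Cl)(Cl)Cl)=[NH:7])c1>>Clc1cccc(/[CH:2]=[CH:8]/[CH2:5][NH:7][C:4](C(Cl)(Cl)Cl)=[O:9])c1` the six reacting atoms N7, C4, O9, C2, C8 and C5 lie in a chair.

As drawn, from left to right, this step is a [3,3]-sigmatropic rearrangement of an allylic imidate to an amide (the Overman type).

Reactant first. C2 is a stereocentre with four different things on it: one hydrogen, a benzene ring that has a chlorine meta to C2, the vinyl group made of C8 and C5, and O9. O9 links C2 to C4. C4 carries a trichloromethyl group and is double-bonded to N7, and N7 has one hydrogen. C5 is the terminal methylene carbon of the vinyl group, so N7 and C5 are the two ends of the chain that have to meet.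

Now the bonds. N7-C5 forms and O9-C2 breaks. On the imidate side, C4-O9 rises to a double bond and N7-C4 drops to a single bond. On the allyl side, C2-C8 rises to a double bond and C8-C5 drops to a single bond.

New in the product: C4 is an amide carbonyl carbon with O9 as its oxygen, N7 bears C5 and one hydrogen, C5 is a methylene carbon between N7 and C8, and C2 is an alkene carbon bearing the aryl ring and one hydrogen, with the alkene drawn trans.

In this class one molecule passes through the saddle point; level, geometries and harmonic frequencies: B3LYP-D3(BJ)/def2-SVP, gas phase; both barriers count from the reactant at its lowest located minimum.

Vibrations keep half a quantum each even at absolute zero: the zero-point energy; its change on the way to the saddle point goes into the barrier.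

A correction of -1.1 kcal/mol leads from this step's barrier of 25.9 kcal/mol in electronic energy to 24.8 kcal/mol with zero-point energy.

Among 226 steps of this class the correction runs from -1.7 kcal/mol to -0.9 kcal/mol in four cases of five, with -1.2 kcal/mol as its median; the step told here lies inside that range.

On a further step of the class take 1.2 kcal/mol off the electronic barrier and keep a margin of 0.5 kcal/mol: that held in at least four of five counted steps.

Here: 25.9 kcal/mol less 1.2 kcal/mol leaves 24.7 kcal/mol, against 24.8 kcal/mol computed: 0.1 kcal/mol apart, inside the margin. On the same geometries the more reliable ωB97M-V/def2-TZVP gives this step an electronic barrier of 33.4 kcal/mol.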